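Let us put the two reactions on the board: `C[C:7](=[CH2:5])[C:8](F)=[CH2:2].N#Cc1cccc([CH:3]=[O:9])c1>>C[C:7]1=[C:8](F)[CH2:2][C@@H:3](c2cccc(C#N)c2)[O:9][CH2:5]1` for the 3-cyanophenyl member and `C[C:7](=[CH2:5])[C:8](F)=[CH2:2].FC(F)[CH:3]=[O:9]>>C[C:7]1=[C:8](F)[CH2:2][C@@H:3](C(F)F)[O:9][CH2:5]1` for the difluoromethyl member. The diene is the same in both, `C[C:7](=[CH2:5])[C:8](F)=[CH2:2]`. C8 bears a fluorine and ends in the methylene carbon C2, while C7 bears a methyl group and ends in the methylene carbon C5. The aldehyde brings C3 and O9. Two bonds form, C2-C3 and C5-O9, and a ring of six atoms closes. The one change sits on C3, an atom that gains a bond: we have a 3-cyanophenyl group there in one member and a difluoromethyl group in the other.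

The forecaster reasoned that the two fluorines next to C3 would lower the acceptor orbital of the carbonyl by their inductive pull. It thought the cyano group in the meta position would do this to a moderate extent only. It argued that the aryl conjugation of the aldehyde would be partly lost on the way to a tetrahedral C3. It expected attractive contact between ring and diene to recover a little of that cost. The forecaster concluded that the difluoromethyl member would have the lower barrier, and it judged how wide the gap would be.

What follows is electronic energy at ωB97M-V/def2-TZVP on geometries from B3LYP-D3(BJ)/def2-SVP in the gas phase, with each barrier counted from the separated molecules, wherever nothing else is named. Each member's transition state is the exo one; the endo paths are not compared here. On the sign of the effect, the blind forecast that the difluoromethyl member would have the lower barrier holds: the barrier in electronic energy above the separated molecules at ωB97M-V/def2-TZVP//B3LYP-D3(BJ)/def2-SVP in the gas phase for the 3-cyanophenyl member, 25.5 kcal/mol, is higher than that for the difluoromethyl member, 18.8 kcal/mol. The blind forecast of 3.0 kcal/mol for the gap by which the difluoromethyl member would lie below the other, both barriers taken in electronic energy above the separated molecules at ωB97M-V/def2-TZVP//B3LYP-D3(BJ)/def2-SVP in the gas phase, came out 3.7 kcal/mol too small. In the calculation, the barrier in electronic energy above the separated molecules at ωB97M-V/def2-TZVP//B3LYP-D3(BJ)/def2-SVP in the gas phase of the 3-cyanophenyl member lies 6.7 kcal/mol above that of the difluoromethyl member. Beside that stands a second comparison: the barrier in electronic energy above the separated molecules at B3LYP-D3(BJ)/def2-SVP in the gas phase for the 3-cyanophenyl member, 19.9 kcal/mol, is higher than that for the difluoromethyl member, 11.9 kcal/mol.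

Now we look at each transition state. The group stands on C3. The bond to ask about now is C2-C3, and in the optimised structures C2-C3 at the transition state of the difluoromethyl member, 2.03 Å, is shorter than that bond at the transition state of the 3-cyanophenyl member, 2.08 Å. We turn to the other forming bond, where C5-O9 at the transition state of the 3-cyanophenyl member, 1.98 Å, is shorter than that bond at the transition state of the difluoromethyl member, 2.12 Å.

How far have these bonds come? The bond orders are of Wiberg's kind, in the IAO basis, at B3LYP-D3(BJ)/def2-SVP. On that question, the mean share of their change in bond order that the two forming bonds have made at the transition state of the difluoromethyl member, 39%, and that at the transition state of the 3-cyanophenyl member, 44%, are about the same. Within the difluoromethyl member, at the transition state of the difluoromethyl member, C2-C3 is further along than C5-O9. Placing each saddle point on its path, we find that the transition state of the difluoromethyl member is early, and that the transition state of the 3-cyanophenyl member is central. How evenly do the two bonds change? Here the synchronicity at the transition state of the 3-cyanophenyl member, 0.92, is larger than that at the transition state of the difluoromethyl member, 0.78. Where the step ends, the reaction energy in electronic energy between the separate, relaxed molecules of the two sides at ωB97M-V/def2-TZVP//B3LYP-D3(BJ)/def2-SVP in the gas phase for the 3-cyanophenyl member, -25.9 kcal/mol, is higher than that for the difluoromethyl member, -34.1 kcal/mol.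

Does the barrier go along with the C5-O9 distance at the transition state?

In this pair the lower barrier in electronic energy above the separated molecules at ωB97M-V/def2-TZVP//B3LYP-D3(BJ)/def2-SVP in the gas phase goes with the longer C5-O9 distance at the transition state.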